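`[Pd+:1]([c:6]1c(C#N)c(ccc1)-n1c(C)cc(C(O)=O)c1C)(<-[OH:3][B-:2]([c:5]1ccc(cc1)F)(O)O)<-[P:4](c1ccccc1)(c1ccccc1)c1ccccc1>>[Pd:1](<-[P:4](c1ccccc1)(c1ccccc1)c1ccccc1)(<-[OH:3][B:2](O)O)([c:5]1ccc(cc1)F)[c:6]1cccc(c1C#N)-n1c(C)c(cc1C)C(O)=O`

Start at the carboxylic acid on the pyrrole ring, whose nitrogen sits between methyl-bearing carbons and joins a benzene ring. That ring carries a cyano group between the pyrrole and C6, and C6 is bonded to the metal. Pd1 also holds O3 of a borate, in which B2 bears hydroxyl groups and the para-fluorophenyl ring through C5. Pd1 carries triphenylphosphine through P4. At the start C5 is bound to B2 and already reaches the fourth site on Pd1. The drawing shows a transmetalation from a bound boronate. C5 leaves B2 for Pd1. Both geometries and energies come from a neural network potential, OrbMol v2.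

The forecaster saw a prearranged ring in which no ligand had to leave and the oxygen link stayed in place, and judged that little reorganisation was needed. It reasoned that the electron-rich carbon–boron bond of the borate would slide toward a strongly accepting cationic metal, helped by the cyano-bearing aryl group, while the para fluorine did little. It held the barrier at a modest level, not a tiny one, as the aryl ring had to rotate toward a true sigma bond and the ring was strained at the saddle. It called the step clearly downhill: charge separation vanished, a strong metal–aryl bond formed, and neutral boric acid stayed as a weak oxygen donor. The gain was limited, it thought, by C5 ending opposite the strongly donating phosphine, by the aryl groups sitting cis, and by weakened donation from the boron-bound oxygen. At the saddle it pictured the forming bond somewhat longer than its final value and the breaking bond moderately stretched, a slightly early transition state.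

Only this step of the coupling was computed, starting from the bound boronate. In the drawn end, B2 keeps its hydroxyl groups and stays attached through O3, while Pd1 holds C5, C6, P4 and O3. At the top the four atoms on Pd1 pair off, C5 across from P4 and O3 across from C6. At the outset Pd1-C5 is 2.32 Å, at the top 2.13 Å, at the finish 2.03 Å. The guess for the forming bond at the transition state, 2.24 Å, turned out 0.11 Å too long. C5-B2 is 1.65 Å at the outset and 2.01 Å at the top. On the breaking bond at the transition state the forecaster said 1.85 Å, which is 0.16 Å too short. Pd1-O3 is 2.11 Å at the outset and 2.14 Å at the top. At the top the total of the angles between the oxygens at B2 comes to 344°; it is 330° at the outset and 360° at the finish. The angle P4-Pd1-C5 passes from 179° at the top to 175° at the finish. The potential approximates ωB97M-V in def2-TZVPD. The angle C6-Pd1-C5 reads 90° at the top, against 104° at the outset and 84° at the finish. The energies come next. Gas-phase electronic energy is meant, measured from the starting minimum. The step climbs over a barrier of 10.5 kcal/mol. One initial conformer stands behind the barrier. The guess for the barrier, 10.0 kcal/mol, proved 0.5 kcal/mol too low. The finish faces a return barrier of 18.9 kcal/mol. The end lies 8.4 kcal/mol below the start. For the end minus the start the forecast came to -18.0 kcal/mol, 9.6 kcal/mol too low.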